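Can you walk me through how far the barrier of this step depends on the kind of calculation, and what I should allow for on a next step like it?

Let us start with the groups on the reacting atoms, as drawn in `C[N+:9]([B-:2](F)(F)[CH2:5][C:7](C(F)(F)F)=[CH2:6])=[CH2:1]>>C[N:9]([B:2](F)F)[CH2:1][CH2:6][C:7](C(F)(F)F)=[CH2:5]`. Boron B2 carries a formal negative charge and two fluorine atoms, and it is bonded to N9 and to the methylene carbon C5. N9 carries a formal positive charge and a methyl group, and it has a double bond to the methylene end C1. C5 is joined to C7, which bears the trifluoromethyl group and a double bond to the methylene end C6.

The step drawn here, read from left to right, is a transfer of the allyl group from boron to the imine carbon within the adduct of an allylborane with an imine, over a ring of six, giving an aminoborane.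

Now take the bonds one at a time. C6-C1 forms and C5-B2 breaks in the same step. C7-C5 rises to a double bond, while C6-C7 and N9-C1 each drop to a single bond. In the product `[CH2:5]=[C:7]([CH2:6][CH2:1][N:9](C)[B:2](F)F)C(F)(F)F`, boron has three neighbours, the two fluorine atoms and N9, and the formal charges are gone. The new carbon chain links N9 through C1 and C6 to C7, and C5 is now a methylene end.

Geometries from B3LYP-D3(BJ)/def2-SVP; on them electronic energies in the gas phase, barriers from the reactant at its lowest located minimum. The transition state computed for this step is a boat; the chair lies lower in energy. Between B3LYP-D3(BJ)/def2-SVP and ωB97M-V/def2-TZVP this step's barrier moves by +4.8 kcal/mol: from 16.3 kcal/mol to 21.1 kcal/mol. The moves of 192 steps computed alike in its class have the median +3.8 kcal/mol; the middle eight tenths reach from +2.8 kcal/mol to +4.7 kcal/mol: this step lies over the upper end of that span. The ωB97M-V/def2-TZVP barrier of a next step computed alike is estimated from its B3LYP-D3(BJ)/def2-SVP barrier by adding the class's median, and 1.0 kcal/mol is the allowance: it held in eight of ten or more of these steps. This step's own barriers, 16.3 kcal/mol at B3LYP-D3(BJ)/def2-SVP and 21.1 kcal/mol at ωB97M-V/def2-TZVP, differ by 4.8 kcal/mol; the sum with the median, 20.1 kcal/mol, is 1.0 kcal/mol off, within the allowance; that allowance is the span's longer side from the median: a step can lie beyond the end nearer the median and within the allowance. This step is itself among the 192 steps counted.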